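Let us begin with what the forecaster could see: the drawn structures, the bonds that change, the level and the medium. It could see no number of the calculation, neither an energy nor a length. We write the step on the board: `C[CH:5](O)/[N:7]=[CH:9]\[CH2:4]C>>C[C:5](O)=[N+:7]=[CH-:9].C[CH3:4]`. On the left stands the imine `C[CH2:4]/[CH:9]=[N:7]\[CH:5](C)O`. C5 carries a methyl group, a hydroxyl group and H5, and it is bonded to N7. N7 is double-bonded to C9, and C9 carries the ethyl group through C4. On the right stand `[CH-:9]=[N+:7]=[C:5](C)O`, with a formal positive charge on N7 and a formal negative charge on C9, and ethane, `C[CH3:4]`. Reading across the arrow, C4-C9 breaks, C5-H5 breaks, C4-H5 forms and C5-N7 rises to a double bond.

What would somebody reason from that alone? The forecaster pictured H5 handed across from C5 to the departing C4. It argued that the ring of atoms in this hand-over should be tighter than in a normal retro-ene process. It mistakenly reasoned that the electron count should not suit a comfortable pericyclic path, when in fact the breaking σ bonds and the N7 lone pair give the same thermally allowed count as in a retro-ene process. The forecaster thought that turning a neutral imine into a charged dipole would cost a great deal of energy. The forecaster concluded that nothing in the molecule would push the fragmentation along. The barrier estimate would rest on those costs. The forecaster reasoned that a path climbing so steeply should have a late transition state. It expected the structure there to resemble the products closely. It expected C4-C9 to be largely broken. It also expected C5-H5 to be substantially elongated as H5 moved toward C4.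

Now we turn to the calculation. The level is ωB97M-V/def2-TZVP//B3LYP-D3(BJ)/def2-SVP in the gas phase and the energies are given in electronic energy, unless something else is named; a barrier is counted from the minimum at the reactant end of the path. The energy of the whole step comes to a 49.4 kcal/mol reaction energy in electronic energy between the minima at the two ends of the path at ωB97M-V/def2-TZVP//B3LYP-D3(BJ)/def2-SVP in the gas phase. The climb itself comes out as a 95.5 kcal/mol barrier in electronic energy above the minimum at the reactant end of the path at ωB97M-V/def2-TZVP//B3LYP-D3(BJ)/def2-SVP in the gas phase. The blind forecast of 65.0 kcal/mol for the barrier in electronic energy above the minimum at the reactant end of the path at ωB97M-V/def2-TZVP//B3LYP-D3(BJ)/def2-SVP in the gas phase came out 30.5 kcal/mol too low.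

Next we go to the geometry, beginning with the carbon-carbon bond. The optimised structures have C4-C9 measuring 1.51 Å at the reactant end of the path, then C4-C9 measuring 2.52 Å at the transition state. The forecast of 2.30 Å for C4-C9 came out 0.22 Å too short.

We move over to the carbon that gives up the hydrogen, where the calculation has C5-H5 measuring 1.11 Å at the reactant end of the path, then C5-H5 measuring 1.32 Å at the transition state. The forecast of 1.45 Å for C5-H5 came out 0.13 Å too long. The new bond at the receiving carbon shows C4-H5 measuring 1.42 Å, and next comes C4-H5 measuring 1.10 Å at the product end of the path.

Lengths on their own leave open how far each bond has come, and for that we need bond orders. The charges are IAO charges and the bond orders are of Wiberg's kind, in the IAO basis, at B3LYP-D3(BJ)/def2-SVP. At the saddle point we read C4-H5 with a bond order of 0.46 at the transition state and C5-N7 with a bond order of 1.10. The bond order of C4-C9 at the transition state, 0.33, is smaller than that of C5-H5, 0.49. Put as progress, C4-C9 stands at 67% of its change in bond order at the transition state. On the hydrogen's side, C5-H5 stands at 47% of its change in bond order, and C4-H5 stands at 47% of its change in bond order. C4-C9 is further along than C5-H5 at the transition state. Over all three, the three forming and breaking bonds have made 54% of their change in bond order on average at the transition state. Along the path the bonds change in one stage. As for where this saddle point stands, the blind forecast that the transition state would be late does not hold: this is a central transition state.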